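Question: how does the addition of `OCO` to `[H]/N=C(\C)N=C=C` run along its path, where does its transition state lie, and how high is its barrier?

Start from the structures as drawn. In `O[CH2:3]O` the carbon C3 bears two hydroxyl groups and the hydrogen H3. In `[H]/[N:1]=[C:7](\C)[N:2]=[C:8]=C` the nitrogen N1 carries one hydrogen and is doubly bonded to C7. C7 bears a methyl group and is singly bonded to N2. N2 is doubly bonded to C8, and C8 is in turn doubly bonded to a terminal methylene carbon. The product is `C=[C:8](/[N:2]=[C:7](/C)[NH2:1])[CH:3](O)O`. Reading reactants against product, C3-C8 forms, N1-H3 forms, and C3-H3 breaks. In the drawn structures C7-N1 drops to a single bond, C7-N2 rises to a double bond, and C8-N2 drops to a single bond. The atoms H3, C3, C8, N2, C7 and N1 make up the ring of six atoms at the transition state.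

What would one expect from these structures alone? The forecaster reasoned that the two hydroxyl groups push electron density toward C3 and that C8 would take it up. It reasoned that the carbon skeleton would therefore close at the outset, and that N1 would pull H3 away only afterwards. The path was thus expected to have a single transition state but to run in two stages. Within the hydrogen shift, the forecaster argued that C3-H3 would loosen before N1-H3 is made, because the nitrogen should become basic enough only late. For the barrier, the forecaster thought that giving up a strong bond to hydrogen would cost energy, and that the hydroxyl groups and the cumulated acceptor would bring this cost down. With one bond change advanced and the other held back, the transition state was expected to be central.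

Now the path itself, from the reactant end. Two conventions come in here: what follows is electronic energy at B3LYP-D3(BJ)/def2-SVP in the gas phase wherever nothing else is named, with each barrier counted from the complex of the two partners, and by bond order is meant the Wiberg bond order in the IAO basis, by charge the IAO charge. The thing to look at on the reactant side is where H3 stands between C3 and N1, and how distant C3 is from C8: 24% into the stretch of the path in which the bonds change, the electronic energy at B3LYP-D3(BJ)/def2-SVP in the gas phase stands at 35.5 kcal/mol above the complex of the two partners; C3-C8 is 2.49 Å long (bond order 0.09), N1-H3 is 1.60 Å long (0.15), C3-H3 is 1.17 Å long (0.71). At the top of the path stands a barrier in electronic energy above the complex of the two partners at B3LYP-D3(BJ)/def2-SVP in the gas phase that comes to 45.6 kcal/mol, and beside it, from single points on the same geometry, a barrier in electronic energy above the complex of the two partners at ωB97M-V/def2-TZVP//B3LYP-D3(BJ)/def2-SVP in the gas phase that comes to 51.0 kcal/mol. As to this height, the blind forecast of 28.0 kcal/mol for the barrier in electronic energy above the complex of the two partners at B3LYP-D3(BJ)/def2-SVP in the gas phase came out 17.6 kcal/mol too low. On where the top lies, the transition state comes at 35% of the stretch of the path in which the bonds change. The blind forecast that the transition state would be central holds: judged by how far the bond changes have come, the transition state is central.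

Beyond the top, look again at the same three distances, and above all at which atom now has H3: 51% into the stretch of the path in which the bonds change, the electronic energy at B3LYP-D3(BJ)/def2-SVP in the gas phase stands at 36.6 kcal/mol above the complex of the two partners; C3-C8 is 2.35 Å long (bond order 0.51), N1-H3 is 1.04 Å long (0.77), C3-H3 is 1.77 Å long (0.10). The forecast that the carbon skeleton would close first does not hold: H3 is already on N1 while C3-C8 is still forming. Regarding the two bonds to H3, the blind forecast that C3-H3 would change before N1-H3 along the path stays open: the calculation does not settle it. For the overall form of the path, the forecast that the path would run in two stages does not hold: the path runs in one stage.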